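What does this amine oxide become, and which bonds change on the way?

Begin with the groups at the reacting atoms in `C[N+:4](C)([O-:6])[CH2:8][C:5]#[C:3]c1cccc(F)c1>>C[N:4](C)[O:6][C:3](c1cccc(F)c1)=[C:5]=[CH2:8]`. N4 bears two methyl groups, the oxygen O6 and the methylene carbon C8; it carries the formal positive charge, and O6 carries the formal negative one. C8 joins N4 to the alkyne carbon C5, and the other alkyne carbon, C3, bears a phenyl ring with its fluorine meta to C3. As drawn, from left to right, this step is a [2,3] shift of propargylamine N-oxides to O-allenyl hydroxylamines.

Now take the bonds one at a time. The new bond C3-O6 forms, and C8-N4 breaks. C5-C8, a single bond in the reactant, rises to a double bond. C3-C5, the triple bond of the reactant, is a double bond in the product. The product carries no formal charges: O6 links N4 to C3, N4 bears O6 and its two methyl groups, and C3 bears O6 and the aryl ring. C5 stands between two double bonds as the central carbon of an allene, with C8 as its methylene end.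

Both barriers start from the reactant at its lowest located minimum; B3LYP-D3(BJ)/def2-SVP, gas phase, is the level of geometries, harmonic frequencies and energies alike; in this class one molecule passes through the saddle point. Zero-point energy is what a molecule's vibrations keep at absolute zero; a barrier takes in its change from starting point to saddle point. This step shows 12.3 kcal/mol as electronic barrier and 10.6 kcal/mol with zero-point energy, hence a correction of -1.7 kcal/mol. The corrections of 36 counted steps of the class have a median of -1.7 kcal/mol; four fifths lie from -1.8 kcal/mol to -1.6 kcal/mol; the step told here lies inside that range. The rule to carry over: electronic barrier less 1.7 kcal/mol gives the barrier with zero-point energy, within 0.1 kcal/mol for at least four in five counted steps. Applied here the rule yields 10.6 kcal/mol, the calculation 10.6 kcal/mol; that leaves 0.0 kcal/mol, which is inside the margin. B3LYP-D3(BJ)/def2-SVP puts this step's electronic barrier too low: on the same geometries ωB97M-V/def2-TZVP gives 21.8 kcal/mol.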